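`N#CC/[C:6]([CH2:7]C#N)=[O+:5]/[O-:1]>>N#CC/[C:6](=[CH:7]\C#N)[O:5][OH:1]`

`CCOC(=O)C/[C:6]([CH2:7]C(=O)OCC)=[O+:5]/[O-:1]>>CCOC(=O)C/[C:6](=[CH:7]\C(=O)OCC)[O:5][OH:1]`

As drawn, from left to right, either reaction is a 1,4-shift of a hydrogen from the syn alkyl group of a carbonyl oxide to its end oxygen.

The change between the two structures is the group on C7 and on the other arm of C6: a cyano group in the cyano member, an ethoxycarbonyl group in the ethoxycarbonyl member. Each starting molecule is a carbonyl oxide. Its carbon, C6, is double-bonded to O5, which carries the formal positive charge, and O5 is singly bonded to the end oxygen O1, which carries the formal negative charge. C6 has two carbon arms. One is C7, which holds two hydrogens, one of them named H7, and the varied group. The other is an unlabelled methylene carbon, and in each member it carries the same group as C7, so the two arms on C6 are identical as drawn.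

In both reactions the H7-O1 bond forms and the H7-C7 bond breaks. C7-C6 rises to a double bond and C6-O5 drops to a single bond, and the formal charges on O5 and O1 are gone in the drawn product. The varied group stands directly on C7, an atom that gives up its bond to H7, and it is attached there through its own carbon. Each product is a vinyl hydroperoxide: C6 carries a hydroperoxide group made of O5, O1 and H7, the methylene arm stays as it was, and C7 keeps its remaining hydrogen and its cyano or ethoxycarbonyl group.

Gaps of 1.0 kcal/mol or less are left uncalled; the energies in both media rest on the geometries optimised in the gas phase; the numbers compared are electronic energies at B3LYP-D3(BJ)/def2-SVP; either member's barrier starts from the reactant at its lowest located minimum. In the gas phase the calculation gives 11.1 kcal/mol for the cyano member and 11.8 kcal/mol for the ethoxycarbonyl member; with 0.7 kcal/mol between the two, the barriers are too close to call. In a conductor-like polarizable continuum model of acetonitrile the barrier is 12.5 kcal/mol for the cyano member and 13.8 kcal/mol for the ethoxycarbonyl member, a gap of 1.3 kcal/mol with the cyano member as the lower. Between the gas phase and the conductor-like model of acetonitrile the two barriers move by +1.4 kcal/mol (the cyano member) and +2.0 kcal/mol (the ethoxycarbonyl member); the gap between the two, counted as the ethoxycarbonyl member's barrier less the cyano member's, changes from +0.7 kcal/mol to +1.3 kcal/mol, by 0.6 kcal/mol. Over 82 counted pairs, made of 38 reactions of this class, the median size of a barrier's move is 2.2 kcal/mol, that of a gap's move 0.9 kcal/mol; 1.9 kcal/mol or less holds for eight of ten gaps; the order that is called in the gas phase, in 54 pairs, stands in the conductor-like model of acetonitrile in 46, is turned round in 1 and is too close to call in 7; this pair is among those counted. If a further pair of this class is in question, the gap in the conductor-like model of acetonitrile is usually found within 1.9 kcal/mol of the gap in the gas phase; the barriers themselves move at least twice as far: 2.2 kcal/mol in the median against 0.9 kcal/mol; what is counted is how the change of medium carries through a pair, not the error of the continuum model. With 0.6 kcal/mol, the move of this pair's gap lies within the 1.9 kcal/mol that eight of ten keep; in the gas phase the two are too close to call; in the conductor-like model of acetonitrile the cyano member has the lower barrier.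

How often such an estimate holds was counted on some computed cases of the class; for further cases it may hold less often.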